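In `C[CH:6]=[N+:5]=[N-:3].CC[C:7](C)=[CH2:1]>>CC[C@:7]1(C)[C@@H:6](C)[N:5]=[N:3][CH2:1]1`, two bonds have to be made, C6-C7 and N3-C1; none has to be broken outright, while C6-N5 and C7-C1 each drop to a single bond. As drawn, from left to right, this step is a 1,3-dipolar cycloaddition of a diazo compound to an alkene. The diazo compound `C[CH:6]=[N+:5]=[N-:3]` carries a methyl group and one hydrogen on C6, the formal positive charge on the central N5 and the formal negative charge on the terminal N3. The alkene `[CH2:1]=[C:7](C)CC` has a methylene end, C1, and its other alkene carbon, C7, bears a methyl group and an ethyl group. The single product `CC[C@@:7]1(C)[CH2:1][N:3]=[N:5][C@@H:6]1C` is a five-membered ring with the atom sequence C7, C6, N5, N3, C1, a double bond between N5 and N3, and no formal charges. C6 and C7 are both drawn as stereocentres in this ring. Each reaction energy is taken between the separate, relaxed molecules of the two sides; the comparison is of electronic energies in the gas phase; one set of geometries, optimised at B3LYP-D3(BJ)/def2-SVP, serves both levels. For this step the calculation gives a reaction energy of -35.0 kcal/mol at M06-2X/def2-TZVP and of -38.8 kcal/mol at ωB97M-V/def2-TZVP: the reaction energy shifts by -3.8 kcal/mol. Among the 719 steps counted for this class, the shift has its median at -4.3 kcal/mol; -4.9 kcal/mol to -3.6 kcal/mol holds eight of ten; among those counted, this step lies inside that span. On a further step of the class, take 4.3 kcal/mol off its reaction energy at M06-2X/def2-TZVP to estimate the one at ωB97M-V/def2-TZVP, usually to within 0.7 kcal/mol, that span's farthest reach from its median; that margin is on the change of level alone. On this step: -35.0 kcal/mol less 4.3 kcal/mol gives -39.3 kcal/mol; at ωB97M-V/def2-TZVP the calculation gives -38.8 kcal/mol, a gap of 0.5 kcal/mol, inside the margin.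

How often such an estimate holds was counted on some computed cases of the class; for further cases it may hold less often.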